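`O=[N+]([O-])[C@H]1C[C@H:6]2[CH:2]=[N:7][C@@H:1]1[N:3]=[N:8]2>>O=[N+]([O-])[C@H]1C[CH:6]=[CH:2][N:7]=[CH:1]1.[N:8]#[N:3]`

`C1C[C@H:1]2[N:3]=[N:8][C@@H:6]1[CH:2]=[N:7]2>>C1C[CH:1]=[N:7][CH:2]=[CH:6]1.[N:8]#[N:3]`

The two reactions shown share their class: either one, taken from left to right as drawn, is a retro-Diels-Alder loss of dinitrogen from the bridged adduct of an azine and an alkene or allene.

In the nitro member and the hydrogen member alike, the left-hand side is one bridged molecule and the right-hand side is two molecules: a six-membered ring and dinitrogen. On the left, C1 and C6 are the bridgeheads, joined by three bridges of two atoms each: N3 and N8, then N7 and C2, then two ring carbons that carry no label. On the right, N3 and N8 make up the dinitrogen, and the ring holds C1, N7, C2, C6 and the two unlabelled carbons. C6-N8 and N3-C1 break. N8-N3 rises to a triple bond. C6-C2 rises to a double bond, C1-N7 rises to a double bond, and N7-C2 drops to a single bond. The one group that changes stands on the unlabelled carbon bonded to C1: the nitro member has a nitro group there, the hydrogen member a hydrogen. On the left, that puts the group next to C1, an atom whose bonds change, with the other unlabelled carbon between it and C6. On the right, the group is on the same carbon, next to C1, which is now double-bonded to N7.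

The reaction energies compared are electronic ones, from the single level B3LYP-D3(BJ)/def2-SVP; lower means more negative or less positive, and a lower member is named only where the two differ by more than 1.0 kcal/mol; a reaction energy is, for both members, the difference between the separate, relaxed molecules of the two sides, left-hand side subtracted from right-hand side; the structures of reactants and products were optimised once, in the gas phase, and both media use them.

The nitro member has a reaction energy of -31.3 kcal/mol in the gas phase, the hydrogen member one of -30.2 kcal/mol; the two differ by 1.1 kcal/mol, with the nitro member the lower.

In a conductor-like polarizable continuum model of toluene the nitro member shows a reaction energy of -29.9 kcal/mol, the hydrogen member one of -28.6 kcal/mol; the nitro member's reaction energy is the lower of the two, by 1.3 kcal/mol.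

Run the hydrogen member's reaction forwards and the nitro member's backwards, on paper: the energy of that exchange is the hydrogen member's reaction energy less the nitro member's.

The step from the gas phase to the conductor-like model of toluene changes the reaction energy of the nitro member by +1.4 kcal/mol and that of the hydrogen member by +1.6 kcal/mol; the difference was +1.1 kcal/mol and becomes +1.3 kcal/mol: a change of 0.2 kcal/mol.

Within the class (416 counted pairs from 385 reactions), the median sizes are 1.3 kcal/mol for the shift of a reaction energy and 0.2 kcal/mol for the change of a difference; in eight pairs out of ten the change stays at 0.4 kcal/mol or less; a lower member can be named in the gas phase in 191 pairs: in the conductor-like model of toluene the same member is lower in 179, the other in none, and the call is too close in 12; the pairs counted for the class include this pair.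

In the case of one more pair from this class, take the difference as it stands in the gas phase and use that value in the conductor-like model of toluene: eight pairs out of ten stay within 0.4 kcal/mol; the ranking is kept in 179 of 191 ranked pairs; a difference changes by 0.2 kcal/mol in the median, a reaction energy on its own shifts by 1.3 kcal/mol: at least twice as much; agreement between the two settings is counted; the accuracy of the continuum model is a separate matter.

The rule, applied to this pair, misses by 0.2 kcal/mol, within the 0.4 kcal/mol allowed; the nitro member stays the lower member, in the gas phase and in the conductor-like model of toluene.

How often such an estimate holds was counted on some computed cases of the class; for further cases it may hold less often.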